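I start with what is drawn. One molecule is `C[CH:7]=[N+:3]=[N-:2]`. Its carbon end, C7, bears a methyl group and a hydrogen and is doubly bonded to N3, which carries the formal plus charge. N2 at the other end bears no group at all and carries the formal minus charge. The partner is the alkyne `C[C:6]#[C:9]C1CCC1`. C6 bears a methyl group, C9 bears a cyclobutyl ring, and the triple bond joins the two.

Each end of the first molecule must find a carbon of the alkyne. I see two ways to pair them. Path 2 pairs C7 with C9 and N2 with C6: `C[CH:7]=[N+:3]=[N-:2].C[C:6]#[C:9]C1CCC1>>C[C@@H:7]1[N:3]=[N:2][C:6](C)=[C:9]1C1CCC1`. There C7-C9 forms, N2-C6 forms, C6-C9 drops to a double bond, and C7-N3 drops to a single bond. Path 1 swaps the partners: `C[CH:7]=[N+:3]=[N-:2].C[C:6]#[C:9]C1CCC1>>C[C@@H:7]1[N:3]=[N:2][C:9](C2CCC2)=[C:6]1C`. There C7-C6 forms, N2-C9 forms, C6-C9 again drops to a double bond, and C7-N3 again drops to a single bond. Either way I get a five-membered ring made of C7, N3, N2 and the two alkyne carbons. Path 2 leads to `C[C:6]1=[C:9](C2CCC2)[C@H:7](C)[N:3]=[N:2]1`, with the cyclobutyl ring on the carbon bonded to C7. Path 1 leads to `C[C:6]1=[C:9](C2CCC2)[N:2]=[N:3][C@H:7]1C`, with the cyclobutyl ring on the carbon bonded to N2.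

What should separate them? The forecaster reasoned that a methyl group and a cyclobutyl ring would leave a small electronic bias between C6 and C9. It reasoned that the room in the forming ring would decide the matter. The forecaster argued that C7 would be costly to bring up to the alkyne carbon carrying the cyclobutyl ring. It thought that the slender N2 would tolerate that carbon with a small penalty. The forecaster expected that path 2 would suffer from the methyl group on C7 meeting the cyclobutyl ring across the forming bond. The forecaster expected that path 1 would have the lower barrier.

Unless something else is named, an energy here is an electronic energy at ωB97M-V/def2-TZVP on geometries from B3LYP-D3(BJ)/def2-SVP in the gas phase and a barrier is counted from the separated molecules. The blind forecast that path 1 would have the lower barrier does not hold: the barrier in electronic energy above the separated molecules at ωB97M-V/def2-TZVP//B3LYP-D3(BJ)/def2-SVP in the gas phase on path 2, 16.3 kcal/mol, and that on path 1, 17.0 kcal/mol, are about the same.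

Now I go to the transition states. At each one the reacting atoms form a ring of five atoms. Bond orders are Wiberg bond orders in the IAO basis and charges are IAO charges, at B3LYP-D3(BJ)/def2-SVP. The transition state is early in both paths.

I put the two barriers side by side once more. The barrier in electronic energy above the separated molecules at ωB97M-V/def2-TZVP//B3LYP-D3(BJ)/def2-SVP in the gas phase of path 1 and that of path 2 lie 0.7 kcal/mol apart, which counts as about the same. Path 2 and path 1 lie too close to name a winner.

What separates the two saddle points? The two paths are about the same in the mean share of their change in bond order that the two forming bonds have made, the charge on C7, the charge on N2 and the synchronicity, all at the transition state. Next I look at the alkyne carbons, path by path. Path 2 has C9 with a charge of -0.10 e at the transition state of path 2 beside C6 with a charge of -0.07 e. Path 1 has C6 with a charge of -0.09 e at the transition state of path 1 beside C9 with a charge of -0.09 e.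

Then the products. Path 2 shows a reaction energy on path 2 of -57.8 kcal/mol in electronic energy between the separate, relaxed molecules of the two sides at ωB97M-V/def2-TZVP//B3LYP-D3(BJ)/def2-SVP in the gas phase. Path 1 shows a reaction energy on path 1 of -58.8 kcal/mol in electronic energy between the separate, relaxed molecules of the two sides at ωB97M-V/def2-TZVP//B3LYP-D3(BJ)/def2-SVP in the gas phase.

I take one last look at the barriers, now on the method that gave the geometries. The barrier in electronic energy above the separated molecules at B3LYP-D3(BJ)/def2-SVP in the gas phase on path 2, 13.3 kcal/mol, and that on path 1, 13.9 kcal/mol, are about the same.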